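`N#C[C:5]1=[CH:6][CH:1]=[CH:3]C1.COC[C:8](C)=[S:2]`

Two bonds have to be made, C5-C8 and C3-S2, and you read both from the reaction as drawn: `N#C[C:5]1=[CH:6][CH:1]=[CH:3]C1.COC[C:8](C)=[S:2]>>COC[C@:8]1(C)[C@:5]2(C#N)C[C@@H:3]([CH:1]=[CH:6]2)[S:2]1`. The step drawn here, read from left to right, is a hetero-Diels-Alder reaction of a diene with a thiocarbonyl compound. What is the diene? It is a cyclopentadiene, a five-membered carbon ring with double bonds C5-C6 and C1-C3, a methylene carbon joining C3 to C5, and a cyano group on C5, while C6, C1 and C3 each bear one hydrogen. And the partner? Its thiocarbonyl carbon C8 carries a methyl group and a methoxymethyl group, and its double bond runs to sulfur, S2. Which other bonds change? C5-C6 and C1-C3 each drops to a single bond, C6-C1 rises to a double bond, and C8-S2 drops to a single bond. What is new in the product? It is a bridged bicycle in which a sulfur-containing ring spans C3 and C5: C5 now carries C8 beside its cyano group, and C3 carries S2. The saddle point of the step is exo, with methoxymethyl as the reference group, and there the reacting atoms form a ring of six atoms. The geometries come from B3LYP-D3(BJ)/def2-SVP; the barriers, electronic energies in the gas phase, count from the separated molecules. This step's barrier reads 16.9 kcal/mol at B3LYP/def2-SVP and 4.3 kcal/mol at B3LYP-D3(BJ)/def2-SVP, a move by -12.6 kcal/mol. The moves of 148 steps computed alike in its class have the median -12.4 kcal/mol; between -14.7 kcal/mol and -9.6 kcal/mol fall eight of ten moves: this step lies inside that span. For a next step of this class computed alike: add the class's median to the barrier at B3LYP/def2-SVP and allow for 2.8 kcal/mol: in eight of ten or more of these steps the sum lay that near the barrier at B3LYP-D3(BJ)/def2-SVP. Left as it stands, this step's 16.9 kcal/mol at B3LYP/def2-SVP lies 12.6 kcal/mol from its barrier at B3LYP-D3(BJ)/def2-SVP; adding the median gives 4.5 kcal/mol and leaves 0.2 kcal/mol: within the allowance. This step is not among the 148 steps counted.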